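`Cl[C:1]#[N+:8][O-:9].C[C:2](C)=[S:7]>>C[C:2]1(C)[O:9][N:8]=[C:1](Cl)[S:7]1`

`[CH:1]#[N+:8][O-:9].C[C:2](C)=[S:7]>>C[C:2]1(C)[O:9][N:8]=[CH:1][S:7]1`

The two reactions shown share their class: either one, taken from left to right as drawn, is a 1,3-dipolar cycloaddition of a nitrile oxide to a thiocarbonyl group.

In both the chloro member and the hydrogen member, the left-hand side holds the same thioketone, with two methyl groups on C2 and a double bond from C2 to S7. Beside it stands a nitrile oxide with C1 triple-bonded to N8, a formal plus charge on N8 and a formal minus charge on O9. The right-hand side of each is one neutral ring of five atoms, running C1, N8, O9, C2, S7. Two bonds form in both reactions: C1-S7 and O9-C2. Also in both, C1-N8 drops to a double bond and S7-C2 drops to a single bond; no pair of bonded atoms comes apart. The one group changed is a chlorine atom in the chloro member and a hydrogen atom in the hydrogen member. On each side it stands directly on C1, an atom whose bonds change, and on the right-hand side C1 lies in the ring between N8 and S7.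

Two reaction energies within 1.0 kcal/mol of each other are too close to call; otherwise the more negative one is named as the lower; the structures of reactants and products were optimised once, at B3LYP-D3(BJ)/def2-SVP, and their harmonic frequencies come from that level too; the reaction energies compared come from the single level B3LYP-D3(BJ)/def2-SVP, for the gas phase; both reaction energies are defined alike: the difference between the separate, relaxed molecules of the two sides, with the left-hand side subtracted; a molecule's zero-point-corrected energy takes in, beside the electronic energy, the energy that its harmonic vibrations keep at absolute zero.

Taken in electronic energy, the reaction energy is -49.1 kcal/mol in the chloro member's case and -40.7 kcal/mol in the hydrogen member's, so that the chloro member lies 8.4 kcal/mol lower.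

The chloro member's reaction energy in the zero-point-corrected energy amounts to -45.7 kcal/mol, the hydrogen member's to -36.3 kcal/mol: the chloro member is lower in reaction energy by 9.4 kcal/mol.

The hydrogen member's reaction energy less the chloro member's equals the energy of an exchange on paper, in which the hydrogen member's reaction runs forwards and the chloro member's backwards.

Between electronic energy and the zero-point-corrected energy the shifts in reaction energy are +3.4 kcal/mol for the chloro member, +4.4 kcal/mol for the hydrogen member; the difference reads +8.4 kcal/mol in electronic energy and +9.4 kcal/mol in the zero-point-corrected energy and so changes by 1.0 kcal/mol.

For this class the count runs over 83 pairs, which draw on 59 reactions: signs aside, the median is 3.6 kcal/mol for a reaction energy's shift and 0.8 kcal/mol for a difference's change, and 1.2 kcal/mol bounds the change in eight pairs out of ten; a lower member can be named in electronic energy in 55 pairs: in the zero-point-corrected energy the same member is lower in 52, the other in none, and the call is too close in 3; this pair is one of the pairs counted for the class.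

For one more pair from the class, take the difference as it stands in electronic energy and use that value in the zero-point-corrected energy: eight pairs out of ten stay within 1.2 kcal/mol; of the 55 ranked pairs the ranking survives in 52; one reaction energy alone shifts by 3.6 kcal/mol in the median, at least double the 0.8 kcal/mol of a difference; whether the harmonic treatment is right in itself, these counts do not say.

The rule, applied to this pair, misses by 1.0 kcal/mol, within the 1.2 kcal/mol allowed; and the chloro member keeps the lower reaction energy from electronic energy to the zero-point-corrected energy.

How often such an estimate holds was counted on some computed cases of the class; for further cases it may hold less often.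

With the geometries unchanged, a better level, ωB97M-V/def2-TZVP, gives electronic reaction energies of -57.1 kcal/mol for the chloro member and -47.3 kcal/mol for the hydrogen member.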